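Two reactions for these notes: the methyl member `C[C:2](=[O:7])[C:3](c1ccco1)=[C:4]=[O:9].C[C:5]#[CH:6]>>C[c:2]1[o:7][c:5](C)[cH:6][c:4](=[O:9])[c:3]1-c1ccco1` and the methoxy member `C[C:2](=[O:7])[C:3](c1ccco1)=[C:4]=[O:9].CO[C:5]#[CH:6]>>CO[c:5]1[o:7][c:2](C)[c:3](-c2ccco2)[c:4](=[O:9])[cH:6]1`.

Each of the two reactions drawn here, read from left to right, is a [4+2] cycloaddition of an alpha-oxoketene with an alkyne to a 4H-pyran-4-one.

The single change between the two structures is the group on C5 of the alkyne: methyl in the methyl member, methoxy in the methoxy member, bound there through its oxygen. That makes the alkyne propyne in the methyl member and methoxyethyne in the methoxy member. C5 is itself a reacting atom: the varied group sits directly on an atom that gains a bond. The other end of the triple bond, C6, carries a hydrogen.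

The partner is identical in both reactions: an alpha-oxoketene in which C3 is double-bonded to C4, and C4 to O9. C3 also carries a furan ring, attached through the ring carbon next to the furan oxygen, and C2, the carbonyl carbon of an acetyl group whose oxygen is O7.

Two bonds form in both reactions: O7-C5 and C4-C6. No bond is drawn as breaking outright. O7-C2 drops to a single bond, C2-C3 rises to a double bond, C3-C4 drops to a single bond, and C5-C6 drops from a triple to a double bond.

Each product holds a six-membered ring with one oxygen in it. That ring runs O7, C2, C3, C4, C6, C5 and back to O7, with O9 as the ketone oxygen on C4. C2 bears the methyl group of the former acetyl, C3 the furan ring and C6 its hydrogen. C5 bears methyl in the product of the methyl member and methoxy in the product of the methoxy member.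

The kind of energy and the medium stay the same throughout: electronic energy, in the gas phase; a barrier means, for both members, the height above the separated molecules; no structure is optimised anew for either level: the geometries are those of B3LYP-D3(BJ)/def2-SVP; which barrier is the lower is said only for gaps over 1.0 kcal/mol.

The methyl member comes to a barrier of 14.1 kcal/mol at B3LYP-D3(BJ)/def2-SVP, the methoxy member to one of 5.1 kcal/mol: the two lie 9.0 kcal/mol apart, and the methoxy member has the lower barrier.

At B3LYP-D3(BJ)/def2-TZVP, the methyl member has a barrier of 17.3 kcal/mol and the methoxy member one of 8.2 kcal/mol; between the two lies a gap of 9.1 kcal/mol, the methoxy member being the lower.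

Set against B3LYP-D3(BJ)/def2-SVP, B3LYP-D3(BJ)/def2-TZVP moves the methyl member's barrier by +3.2 kcal/mol and the methoxy member's by +3.1 kcal/mol; the methoxy member's barrier less the methyl member's makes a gap of -9.0 kcal/mol before the change and of -9.1 kcal/mol after, a move of 0.1 kcal/mol.

With 299 pairs of 216 reactions of this class counted, a single barrier moves by a median of 3.6 kcal/mol, the gap of a pair by a median of 0.3 kcal/mol, signs left aside; eight of ten gaps keep within 0.6 kcal/mol; the order that is called at B3LYP-D3(BJ)/def2-SVP, in 196 pairs, stands at B3LYP-D3(BJ)/def2-TZVP in 179, is turned round in none and is too close to call in 17; this pair is one of those counted.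

With a further pair of the class in view, the gap at B3LYP-D3(BJ)/def2-SVP stands for the gap at B3LYP-D3(BJ)/def2-TZVP, give or take 0.6 kcal/mol in eight cases of ten; the barriers themselves move at least twice as far: 3.6 kcal/mol in the median against 0.3 kcal/mol; these numbers are on the change of level alone, not on how true either level is.

The gap of this pair moves by 0.1 kcal/mol, which lies within the 0.6 kcal/mol of eight in ten; the pair's order holds: the methoxy member has the lower barrier at B3LYP-D3(BJ)/def2-SVP and at B3LYP-D3(BJ)/def2-TZVP.

How often such an estimate holds was counted on some computed cases of the class; for further cases it may hold less often.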